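Note to self, going by the drawing: the alkyne `C[Si](C)(C)CC[C:3]#[CH:8]` has nothing but a hydrogen on its terminal carbon C8. Its inner carbon C3 carries a chain of two methylene groups ending in a trimethylsilyl group, so the silicon is not on a reacting atom and sits two carbons away from C3. C3 and C8 are the two carbons of the triple bond. The partner `C[S:4][OH:1]` is methanesulfenic acid: sulfur S4 bears a methyl group and is bonded to O1, and O1 bears the hydrogen H1. Three drawn bonds change in this one step: O1-H1 breaks, C3-H1 forms, and in the same step C8-S4 forms. The product `C[Si](C)(C)CC/[CH:3]=[CH:8]/[S@:4](C)=[O:1]` is a vinyl sulfoxide. New in it is the double bond between C3 and C8, drawn in the (E) form; C3 now bears the former H1 beside the chain, C8 now bears S4 beside its own hydrogen, and O1 is now the sulfoxide oxygen on S4.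

This reaction's class has a card (the numbers of one class's reactions, counted together), which rests on 30 reactions of our own computing; each is, as drawn, a syn addition of a sulfenic acid to an alkyne over five centres, giving the vinyl sulfoxide; without exception they pair a terminal alkyne with methanesulfenic acid or another sulfenic acid; the card takes, of each reaction, the path that forms the new stereogenic double bond in the (E) form; in all they have 6 to 12 non-hydrogen atoms. At ωB97M-V/def2-TZVP//B3LYP-D3(BJ)/def2-SVP in the gas phase, all energies are electronic; a barrier counts from the separated molecules. With 14.8 kcal/mol as their median, eight of ten of the card's barriers fall between 10.9 kcal/mol and 16.9 kcal/mol. On its own members, one left out at a time, the card's estimate errs by 1.7 kcal/mol on the mean and stays within two kcal/mol for 60% of them. This reaction's own estimate, made without it, is 14.7 kcal/mol. Computed, this reaction's barrier comes to 15.5 kcal/mol. This reaction's barrier falls inside the span of eight of ten of the card's barriers. The estimate came out 0.8 kcal/mol too low, a miss smaller than the card's mean error of 1.7 kcal/mol. At the saddle point, the card has C3-H1 between 1.43 Å and 1.56 Å in eight of ten reactions and estimates 1.46 Å; calculated: 1.44 Å; the card has C8-S4 between 2.31 Å and 2.37 Å in eight of ten reactions and estimates 2.33 Å; calculated: 2.35 Å; the card has O1-H1 between 1.10 Å and 1.17 Å in eight of ten reactions and estimates 1.16 Å; calculated: 1.17 Å.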